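`C/[C:6]([CH3:8])=[CH:4]/[C:7](C)=[N:9]/c1ccccc1`

A: In `CC(C)=C/C(C)=N/c1ccccc1` the alkene carbon C6 carries two methyl groups, and the carbon of one of them is C8. Next to C6 stands C4 with its one hydrogen. C7 bears a methyl group and the imine nitrogen N9, and N9 carries a phenyl ring.

B: And the step as drawn?

A: The step is `C/[C:6]([CH3:8])=[CH:4]/[C:7](C)=[N:9]/c1ccccc1>>C[C:6](=[CH2:8])/[CH:4]=[C:7](/C)[NH:9]c1ccccc1`. H8-C8 breaks and H8-N9 forms. C8-C6 gains double-bond character, C4-C7 rises to a double bond, and C6-C4 and C7-N9 each drop to a single bond.

A: The step drawn here, read from left to right, is a [1,5] sigmatropic shift of hydrogen from a methyl group, cis to the imine carbon and facing the lone pair of nitrogen, to the nitrogen of a 1-azadiene, giving a dienamine.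

B: What would one expect from the structures alone?

A: The forecaster expected a single stage with one transition state. It reasoned that the breaking bond and the forming bond would progress together. The forecaster argued that the two ends of the path should lie close in energy, so the transition state should sit near the middle.

B: And the height?

A: The forecaster reasoned that nitrogen should take up hydrogen more readily than a carbon end would. It mistook the methyl group, which is in fact allylic, for an unactivated one, and so thought that this group should keep the barrier up. The forecaster expected a barrier somewhat below that of an all-carbon chain.

B: Then take the path from the reactant end.

A: Unless the sentence names something else, read every energy as electronic energy at B3LYP-D3(BJ)/def2-SVP in the gas phase and every barrier as measured from the minimum at the reactant end of the path. The charges are IAO charges and the bond orders are of Wiberg's kind, in the IAO basis. The atom to watch is H8, between C8 and N9: 7% into the stretch of the path in which the bonds change, the electronic energy at B3LYP-D3(BJ)/def2-SVP in the gas phase stands at 10.0 kcal/mol above the minimum at the reactant end of the path; H8-N9 is 1.88 Å long (bond order 0.06), H8-C8 is 1.10 Å long (0.87).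

B: How does the path run from there?

A: The blind forecast that the path would run in one stage holds: the path runs in one stage.

B: Where does the transition state lie?

A: The transition state lies at 42% of the stretch of the path in which the bonds change. Look again at H8 and its two neighbours C8 and N9: 42% into the stretch of the path in which the bonds change, the electronic energy at B3LYP-D3(BJ)/def2-SVP in the gas phase stands at 24.7 kcal/mol above the minimum at the reactant end of the path; H8-N9 is 1.31 Å long (bond order 0.44), H8-C8 is 1.39 Å long (0.45). The point at 42% of that stretch is not the path's end: its energy stands 21.2 kcal/mol above the minimum at the product end of the path. The calculation gives a 3.5 kcal/mol reaction energy at B3LYP-D3(BJ)/def2-SVP in the gas phase, in electronic energy, between the minima at the two ends of the path.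

B: How high is the barrier, then?

A: The climb comes out as a barrier of 28.8 kcal/mol at ωB97M-V/def2-TZVP//B3LYP-D3(BJ)/def2-SVP in the gas phase, in electronic energy, above the minimum at the reactant end of the path. The path's own profile has a barrier of 24.7 kcal/mol at B3LYP-D3(BJ)/def2-SVP in the gas phase, in electronic energy, above the minimum at the reactant end of the path. The blind forecast of 32.0 kcal/mol for the barrier in electronic energy above the minimum at the reactant end of the path at B3LYP-D3(BJ)/def2-SVP in the gas phase proved 7.3 kcal/mol too high.

B: And the place of the transition state among the bond changes?

A: The blind forecast that the transition state would be central holds: the two forming and breaking bonds have made 52% of their change in bond order at the transition state, on average: by that measure (under 40% early, over 60% late) it is central; where it lies on the way, in per cent of the stretch, is another measure.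

B: Where does each of the two bonds at H8 reach the middle of its change?

A: H8-N9 reaches half of its change at 42% of the stretch of the path in which the bonds change, and H8-C8 reaches half of its change at 41% of that stretch. H8-C8 and H8-N9 are about equally far along at the transition state. On their sequence, the blind forecast that the two bonds would change together along the path is left without a verdict here.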